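Question: for the ring closure `C[C:1](N/[CH:6]=[CH:7]/C)=[O:9]>>C[C:1]12N[CH:6]1[CH:7](C)[O:9]2`, how high is the barrier, how long are the two new bonds at the saddle point, and where along the path does that saddle point lie?

The forecaster thought at once of a carbonyl group adding across a carbon-carbon double bond that hangs on the same nitrogen. The drawn structures show what has to happen. In `C[C:1](N/[CH:6]=[CH:7]/C)=[O:9]` the carbonyl carbon C1 and the alkene carbon C6 are both bonded to the nitrogen, and C7 carries a methyl group, as does C1. In `C[C:1]12N[CH:6]1[CH:7](C)[O:9]2` there are two new bonds. C1-C6 forms and closes a ring of three atoms with the nitrogen. C7-O9 forms and closes a ring of four atoms made of C1, C6, C7 and O9. C6-C7 drops to a single bond, and C1-O9 drops to a single bond. The two small rings share the edge C1-C6.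

The forecaster reasoned that the product, with two small rings fused and the amide unit given up, would lie well above the reactant in energy. It reasoned that the pairing of the ends would be mismatched, since the carbon remote from nitrogen should be the nucleophilic one and should seek the carbonyl carbon. The forecaster concluded that no polar shortcut would be open. It argued that closing two double bonds onto each other on the same side should be disfavoured by the orbitals, so the barrier should be very high. The forecaster judged that the two methyl groups would change nothing in this. Because the step should run against the energy, the forecaster expected a transition state that looks like the product, with both new bonds already fairly short. It expected the carbon-carbon contact to be the shorter of the two, and it expected the saddle point to be late.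

Now the calculation. As to the course of the reaction, the path runs in one stage. The reacting atoms C1, C6, C7 and O9 form a ring of four atoms at the saddle point, where the calculation gives 1.71 Å for C1-C6 and 2.04 Å for C7-O9 at the transition state. For reference, the finished rings have C1-C6 at 1.49 Å at the product end of the path and C7-O9 at 1.46 Å. How far the bonds have changed needs a definition: the charges are IAO charges and the bond orders are of Wiberg's kind, in the IAO basis, at B3LYP-D3(BJ)/def2-SVP. By that measure C1-C6 stands at 58% of its change in bond order at the transition state, and C7-O9 stands at 41% of its change in bond order. On average, the two forming bonds have made 50% of their change in bond order on average. The two old double bonds appear as C6-C7 with a bond order of 1.20 and C1-O9 with a bond order of 1.26. The calculation also gives a synchronicity of 0.82 at the transition state.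

The charges tell how the electrons are spread over the four atoms. The alkene end that meets oxygen starts as C7 with a charge of -0.18 e at the reactant end of the path, and the oxygen as O9 with a charge of -0.47 e. At the saddle point the calculation gives C7 with a charge of 0.11 e at the transition state and O9 with a charge of -0.57 e.

The energies come next, and their convention is this: energies are given in electronic energy at ωB97M-V/def2-TZVP//B3LYP-D3(BJ)/def2-SVP in the gas phase, unless something else is named, and a barrier is counted from the minimum at the reactant end of the path. The calculation gives a reaction energy of 43.7 kcal/mol in electronic energy between the minima at the two ends of the path at ωB97M-V/def2-TZVP//B3LYP-D3(BJ)/def2-SVP in the gas phase. Across the three methods, the same saddle point gives a barrier in electronic energy above the minimum at the reactant end of the path in the gas phase of 91.6 kcal/mol at B3LYP-D3(BJ)/def2-SVP, 89.4 kcal/mol at M06-2X/def2-TZVP and 86.8 kcal/mol at ωB97M-V/def2-TZVP.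

The verdicts can then be taken item by item. On the height of the barrier, the blind forecast of 62.0 kcal/mol for the barrier in electronic energy above the minimum at the reactant end of the path at ωB97M-V/def2-TZVP//B3LYP-D3(BJ)/def2-SVP in the gas phase came out 24.8 kcal/mol too low. On the carbon-carbon distance, the blind forecast of 1.95 Å for C1-C6 at the transition state came out 0.24 Å too long. On the carbon-oxygen distance, the forecast of 2.05 Å for C7-O9 came out 0.01 Å too long, which counts as a hit. On the place of the saddle point along the path, the blind forecast that the transition state would be late does not hold: the saddle point is central.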